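Notes to self, one step only: `O=C1C=CC(=O)N1C[CH:5]=[CH2:10].C[C:8](=[O:3])[O:4][OH:7]>>O=C1C=CC(=O)N1C[C@@H:5]1[CH2:10][O:7]1.C[C:8]([OH:3])=[O:4]`.

The forecaster thought that the terminal alkene would attack the outer peroxy oxygen O7. The step drawn here, read from left to right, is an epoxidation of an alkene by a peracid (the Prilezhaev reaction). Partner A is `[CH2:10]=[CH:5]CN1C(=O)C=CC1=O`, which bears C5 and C10, and partner B is `C[C:8](=[O:3])[O:4][OH:7]`, which bears O3, O4, H7, O7 and C8.

Reading the drawing slowly. Partner A has a five-membered ring with two carbonyl groups, one on each side of the ring nitrogen. A methylene on that nitrogen leads to C5, and C5 is doubly bonded to the terminal carbon C10. The ring double bond and both ring carbonyls are drawn alike on the two sides of the arrow. Partner B has a methyl group on C8. C8 carries O3 as its carbonyl oxygen and O4 as its single-bonded oxygen, O4 is joined to O7, and O7 holds H7.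

Now the bonds as drawn. O7-O4 breaks and O7-H7 breaks. C10-O7 forms, C5-O7 forms and H7-O3 forms. That makes three bonds forming and two breaking. C10-C5 drops to a single bond, C8-O3 drops to a single bond and O4-C8 rises to a double bond. The organic product on the right carries a three-membered ring of two carbons and one oxygen, and the other product is the acid with its hydrogen on the former carbonyl oxygen.

Back to the forecaster, who started from the substituent. The forecaster reasoned that the two ring carbonyls would pull electron density through the nitrogen. It reasoned that this would leave the double bond slightly less nucleophilic than one with a plain alkyl substituent. The forecaster assumed that the peroxy acid would act as the electrophile and that the barrier would go with the electron richness of the alkene. The forecaster expected a barrier a little above that of an alkyl-substituted alkene.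

For the geometry, the oxygen transfer was expected to run ahead of the proton transfer. H7 should stay essentially on O7, with that bond only slightly lengthened. H7-O3 was thought to be a contact that had begun to tighten. The forecaster reasoned that the new carbon-oxygen bonds would be far from their final lengths and that the proton would have barely moved, so the transition state should come early on the way from complex to products.

Now the calculation. The path runs in one stage. The saddle point carries a single imaginary frequency of 442i cm-1.

Energies next. Unless something else is named, barriers are counted from the complex of the two partners and given in electronic energy with zero-point energy, in the gas phase, at ωB97M-V/def2-TZVP//B3LYP-D3(BJ)/def2-SVP. Bending each partner into shape has a price, and the electronic distortion energy of partner B at B3LYP-D3(BJ)/def2-SVP in the gas phase, 28.6 kcal/mol, is larger than that of partner A, 3.6 kcal/mol. On the way up from the separated molecules, the 3.6 kcal/mol of electronic energy to distort partner A, the 28.6 kcal/mol of electronic energy to distort partner B and the electronic interaction energy of -19.9 kcal/mol between them add up to the barrier of 12.3 kcal/mol in electronic energy above the separated molecules at B3LYP-D3(BJ)/def2-SVP in the gas phase. The number to remember is the climb from the complex, and the calculation places it at a barrier of 30.9 kcal/mol above the complex of the two partners, in electronic energy with zero-point energy at ωB97M-V/def2-TZVP//B3LYP-D3(BJ)/def2-SVP in the gas phase. The blind forecast of 17.0 kcal/mol for the barrier in electronic energy with zero-point energy above the complex of the two partners at ωB97M-V/def2-TZVP//B3LYP-D3(BJ)/def2-SVP in the gas phase was 13.9 kcal/mol too low. For the whole step, the computed figure is a -52.5 kcal/mol reaction energy between the minima at the two ends of the path, in electronic energy with zero-point energy at ωB97M-V/def2-TZVP//B3LYP-D3(BJ)/def2-SVP in the gas phase.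

Then the travelling hydrogen. In partner B it sits on O7, with O7-H7 measuring 0.99 Å at the reactant end of the path, and the optimised saddle point has O7-H7 measuring 1.02 Å at the transition state. The forecast of 1.01 Å for O7-H7 was 0.01 Å too short, which counts as a hit. On the receiving side, the acid has H7-O3 measuring 0.99 Å at the product end of the path, and the saddle point has H7-O3 measuring 1.57 Å at the transition state. The forecast of 1.65 Å for H7-O3 was 0.08 Å too long, which counts as a hit.

Next the heavy atoms around O7. The oxygen-oxygen link starts with O7-O4 measuring 1.43 Å at the reactant end of the path and stands at O7-O4 measuring 1.85 Å at the transition state. For the two new bonds to the alkene carbons, C10-O7 at the transition state, 2.02 Å, is shorter than C5-O7, 2.09 Å. In the finished product the calculation has C10-O7 measuring 1.44 Å at the product end of the path and C5-O7 measuring 1.43 Å.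

Bond orders give a second view of the same saddle point. Charges are IAO charges and bond orders are Wiberg bond orders in the IAO basis, at B3LYP-D3(BJ)/def2-SVP. For the two new carbon-oxygen bonds, the bond order of C10-O7 at the transition state, 0.35, and that of C5-O7, 0.30, are about the same. The bond order of O7-O4 at the transition state, 0.51, is smaller than that of O7-H7, 0.68. The bond order of H7-O3 at the transition state, 0.18, is smaller than that of C5-O7, 0.30. Around the carbonyl carbon C8 there is an O4-C8 bond order of 1.32 at the transition state and a C8-O3 bond order of 1.57. Between the alkene carbons stands a C10-C5 bond order of 1.52.

How far has each bond come? C10-O7 has made 38% of its change in bond order, and C5-O7 has made 33% of its change in bond order. At the transition state, C10-O7 and C5-O7 are about equally far along. O7-O4 has made 48% of its change in bond order at the transition state. Around the hydrogen, H7-O3 has made 17% of its change in bond order, and O7-H7 has made 15% of its change in bond order. At the transition state, H7-O3 and O7-H7 are about equally far along. At the transition state, O7-O4 is further along than O7-H7. Over the full length of the reaction coordinate, along the path H7-O3 and O7-H7 change together. Along the path O7-H7 lags behind O7-O4.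

A look at the imaginary mode: O7-O4 makes up 32% of the stretching of the several forming and breaking bonds in the imaginary mode, and O7-H7 makes up 1% of the stretching of the several forming and breaking bonds in the imaginary mode. Across the whole set of bonds, the several forming and breaking bonds have made 30% of their change in bond order on average at the transition state. The saddle point also has a synchronicity of 0.77 at the transition state. The blind forecast that the transition state would be early holds: the transition state is early.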